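`COc1ccc([S@:7](=[O:6])[S:8][CH3:4])cc1`

Which of the bonds H4-O6, H4-C4 and S8-S7 are made and which are broken in `COc1ccc([S@:7](=[O:6])[S:8][CH3:4])cc1>>COc1ccc([S:7][OH:6])cc1.[S:8]=[CH2:4]`? The step drawn here, read from left to right, is a syn elimination of a thiosulfinate over five centres, giving a thiocarbonyl compound and a sulfenic acid. H4-O6 forms, while H4-C4 and S8-S7 break, and H4 passes from C4 to O6. The reactant is a thiosulfinate in which S7 carries O6, S8 and a benzene ring, and that ring has a methoxy group para to S7. S7 is drawn with a defined configuration and three neighbours. S8 bears S7 and C4, and C4 is a methyl carbon with three hydrogens, H4 among them. On the product side, S8 and C4 leave as one molecule, the thiocarbonyl compound, in which C4-S8 rises to a double bond and C4 is a methylene end with two hydrogens. O6 is drawn doubly bonded to S7 in the reactant and singly bonded in the sulfenic acid, where it bears the former H4. S7 in that acid has two neighbours, O6 and the ring carbon, and carries no stereo mark. Every barrier here is an electronic energy at B3LYP-D3(BJ)/def2-SVP; the geometries are those optimised in the gas phase, and a solvent model enters by single-point energies on them; the zero of every barrier is the reactant at its lowest located minimum. The barrier of this step is 18.6 kcal/mol in the gas phase, 19.5 kcal/mol in a conductor-like polarizable continuum model of acetonitrile, and the shift is +0.9 kcal/mol. Across the 89 steps counted in this class, the same change of medium shifts the barrier by +0.9 kcal/mol in the median, and by +0.1 kcal/mol to +1.5 kcal/mol in eight of ten; this step belongs to those counted and lies within that span. With a further step of the class in view, the barrier in the gas phase plus 0.9 kcal/mol serves as the estimate of the one in the conductor-like model of acetonitrile; that estimate has a margin of 0.8 kcal/mol, the farthest that the span runs from its median; no error of a continuum model is in that margin, only the spread of the shift; the margin of this class is larger than half of its median shift (0.8 kcal/mol against 0.9 kcal/mol): in eight of ten counted steps the barrier shifts the same way, by +0.1 kcal/mol at one end and +1.5 kcal/mol at the other. Put to this step, the rule gives 18.6 kcal/mol plus 0.9 kcal/mol, or 19.5 kcal/mol: to the tenth the barrier computed in the conductor-like model of acetonitrile; with nothing added the gap would be 0.9 kcal/mol. The def2-SVP basis is too small for the bonds of oxidised sulfur. With the geometries unchanged, a better level, ωB97M-V/def2-TZVP, gives this step a gas-phase barrier of 30.4 kcal/mol.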